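In the reactant `CC1O[CH:1]1[NH:5][CH2:4][CH2:3]O`, C1 is a carbon of a three-membered ring that also holds an oxygen atom and a methyl-bearing carbon. C1 carries the hydrogen H1 and the amine nitrogen N5. From N5 a two-carbon chain runs outward: the methylene C4, then the methylene C3, which ends in a hydroxyl group. The reacting atoms thus lie along one continuous stretch of the molecule, from H1 on C1 through N5 and C4 to C3.

The products as drawn are `C[C@H]1O[C-:1]1[NH+:5]=[CH2:4]` and methanol, `O[CH3:3]`. Reading one side against the other, the chain is cut where C3-C4 breaks, and the hydroxymethyl fragment leaves with a hydrogen taken from the ring carbon: C1-H1 breaks and C3-H1 forms. In the remaining fragment C4-N5 rises to a double bond, N5 is drawn with a positive formal charge and C1 with a negative one, while the three-membered ring stays intact. The whole change is written as `CC1O[CH:1]1[NH:5][CH2:4][CH2:3]O>>C[C@H]1O[C-:1]1[NH+:5]=[CH2:4].O[CH3:3]`.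

Two questions are left open by the drawings. How high is the saddle point that carries H1 from C1 to C3 while the chain is cut? And how does that number differ when other levels are applied to the same optimised structures? For what comes next, energies are given in electronic energy at B3LYP-D3(BJ)/def2-SVP in the gas phase, unless something else is named, and a barrier is counted from the minimum at the reactant end of the path.

For the climb to the saddle point, the geometry's own level yields a barrier of 83.8 kcal/mol in electronic energy above the minimum at the reactant end of the path at B3LYP-D3(BJ)/def2-SVP in the gas phase. The charge-separated fragment and methanol are reached with a 56.3 kcal/mol reaction energy in electronic energy between the minima at the two ends of the path at B3LYP-D3(BJ)/def2-SVP in the gas phase.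

Two further levels enter as single points. With the first of them, the step has a barrier of 92.3 kcal/mol in electronic energy above the minimum at the reactant end of the path at M06-2X/def2-TZVP//B3LYP-D3(BJ)/def2-SVP in the gas phase. As for the shift, set against B3LYP-D3(BJ)/def2-SVP, M06-2X/def2-TZVP//B3LYP-D3(BJ)/def2-SVP raises the barrier, counted from the minimum at the reactant end of the path, by 8.4 kcal/mol, both in electronic energy in the gas phase. For the two ends of the path, the same treatment gives a 62.5 kcal/mol reaction energy in electronic energy between the minima at the two ends of the path at M06-2X/def2-TZVP//B3LYP-D3(BJ)/def2-SVP in the gas phase.

The second single-point level assigns the step a barrier of 92.8 kcal/mol in electronic energy above the minimum at the reactant end of the path at ωB97M-V/def2-TZVP//B3LYP-D3(BJ)/def2-SVP in the gas phase. The products come with a 63.3 kcal/mol reaction energy in electronic energy between the minima at the two ends of the path at ωB97M-V/def2-TZVP//B3LYP-D3(BJ)/def2-SVP in the gas phase. In the comparison with the level of the geometries, set against B3LYP-D3(BJ)/def2-SVP, ωB97M-V/def2-TZVP//B3LYP-D3(BJ)/def2-SVP raises the barrier, counted from the minimum at the reactant end of the path, by 9.0 kcal/mol, both in electronic energy in the gas phase.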